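Both reactants carry their substituents at one end only. In the diazo compound `C[C:9](C)=[N+:2]=[N-:6]` two methyl groups sit on C9, which is joined to N2, and N2 in turn to the terminal N6, an atom with no substituent at all. In the alkene `C[C:4](C)=[CH2:3]` two methyl groups sit on C4, while C3 is a plain methylene end. The two ends of the first molecule can meet the two ends of the second in two ways, and each way closes a ring of five atoms as drawn. On the substituted carbon at nitrogen path, C9-C3 forms and N6-C4 forms, giving `C[C:9]1(C)[N:2]=[N:6][C:4](C)(C)[CH2:3]1`. On the substituted carbon at carbon path, C9-C4 forms and N6-C3 forms, giving `C[C:9]1(C)[N:2]=[N:6][CH2:3][C:4]1(C)C`. The fork is thus a matter of which alkene carbon meets C9.

From the structures alone, the forecaster reasoned that the filled orbital of the diazo compound and the empty orbital of the alkene would control the outcome. It reasoned that the largest weight of the former should lie on C9 and that of the latter on C3, so that these two atoms should join, though it was probably mistaken about the alkene, whose empty orbital in the usual picture has slightly more weight on C4. The forecaster argued that the other pairing would bring four methyl groups next to each other at the new carbon-carbon bond, whereas N6 would meet C4 with nothing attached. The forecaster expected that the substituted carbon at nitrogen path would have the lower barrier by a clear gap.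

On the convention for energies, what follows is electronic energy at ωB97M-V/def2-TZVP on geometries from B3LYP-D3(BJ)/def2-SVP in the gas phase wherever nothing else is named, with each barrier counted from the separated molecules. As to the order of the two barriers, the blind forecast that the substituted carbon at nitrogen path would have the lower barrier holds: the barrier in electronic energy above the separated molecules at ωB97M-V/def2-TZVP//B3LYP-D3(BJ)/def2-SVP in the gas phase on the substituted carbon at carbon path, 18.0 kcal/mol, is higher than that on the substituted carbon at nitrogen path, 13.6 kcal/mol. The blind forecast of 4.0 kcal/mol for the gap by which the substituted carbon at nitrogen path would lie below the other, both barriers taken in electronic energy above the separated molecules at ωB97M-V/def2-TZVP//B3LYP-D3(BJ)/def2-SVP in the gas phase, came out 0.4 kcal/mol too small, which counts as a hit.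

The geometries at the two saddle points come next. The optimised structure of the one has 2.26 Å for C9-C3 and 2.31 Å for N6-C4 at the transition state of the substituted carbon at nitrogen path. For the rival, the calculation finds 2.36 Å for C9-C4 and 2.17 Å for N6-C3 at the transition state of the substituted carbon at carbon path. How far these contacts count as bonds needs a definition: the bond orders are of Wiberg's kind, in the IAO basis, at B3LYP-D3(BJ)/def2-SVP. By that count, C9-C3 has made 33% of its change in bond order at the transition state of the substituted carbon at nitrogen path, and N6-C4 has made 28% of its change in bond order. On the rival path, C9-C4 has made 34% of its change in bond order at the transition state of the substituted carbon at carbon path, and N6-C3 has made 35% of its change in bond order. In the computed bond orders, at the transition state of the substituted carbon at carbon path, N6-C3 and C9-C4 are about equally far along. Regarding the position along the path, the transition state is early in both paths.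

The products differ as well: the reaction energy in electronic energy between the separate, relaxed molecules of the two sides at ωB97M-V/def2-TZVP//B3LYP-D3(BJ)/def2-SVP in the gas phase on the substituted carbon at nitrogen path, -43.8 kcal/mol, is lower than that on the substituted carbon at carbon path, -39.2 kcal/mol. At the level of the geometries themselves, the barrier in electronic energy above the separated molecules at B3LYP-D3(BJ)/def2-SVP in the gas phase on the substituted carbon at carbon path, 14.4 kcal/mol, is higher than that on the substituted carbon at nitrogen path, 10.5 kcal/mol.

That leaves the comparison from the common zero: the barrier in electronic energy above the separated molecules at ωB97M-V/def2-TZVP//B3LYP-D3(BJ)/def2-SVP in the gas phase of the substituted carbon at nitrogen path lies 4.4 kcal/mol below that of the substituted carbon at carbon path. On this computed basis, the substituted carbon at nitrogen path is favoured over the substituted carbon at carbon path, of the paths computed.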